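Question: what happens along the path of the step `C[O:3][C:7][CH2:1]F>>C[O:3]/[CH:7]=[CH:1]/F`, read from the reactant end to the product end, and how high is its barrier?

The bond H1-C7 has to form and the bond H1-C1 has to break. Nothing else is drawn as made or broken between atoms, and H1 is the one atom that changes its partner. In the reactant `C[O:3][C:7][CH2:1]F`, C7 has two neighbours, O3 and C1, and the drawing gives it no hydrogen. C1 has four neighbours: C7, fluorine, H1 and a second hydrogen. O3 bears the methyl group and links it to C7. In the product `C[O:3]/[CH:7]=[CH:1]/F`, C7 has three neighbours, O3, C1 and the former H1, and C1 has three, C7, fluorine and the second hydrogen. C1-C7 rises to a double bond. Counting atoms on the drawn structures, C7 gains a hydrogen and C1 loses one. Fluorine stays on C1 and O3 stays on C7 on both sides of the arrow. So H1 travels between two atoms that are bonded to each other on both sides of the arrow.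

As drawn, from left to right, this step is a 1,2-shift of hydrogen in a singlet carbene.

The path needs energies and bond orders from here on. Unless something else is named, an energy here is an electronic energy at B3LYP-D3(BJ)/def2-SVP in the gas phase, and a barrier is counted from the minimum at the reactant end of the path. Bond orders are Wiberg bond orders in the IAO basis and charges are IAO charges.

To follow H1, look at its distances to C7 and C1 and at the bond orders of H1-C7 and H1-C1. At 24% of the stretch of the path in which the bonds change the electronic energy at B3LYP-D3(BJ)/def2-SVP in the gas phase is 12.9 kcal/mol above the minimum at the reactant end of the path, with H1-C7 at 1.61 Å (bond order 0.15), H1-C1 at 1.16 Å (0.76).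

Where does the transition state lie? The transition state comes at 54% of the stretch of the path in which the bonds change. How far have the bond changes come there? Judged by how far the bond changes have come at the transition state, 48% on average (under 40% early, over 60% late), the transition state is central; the per cent of the stretch says where it lies on the way, which is another measure. And how high does the transition state stand? For the passage of H1 from C1 to C7, the calculation finds a barrier in electronic energy above the minimum at the reactant end of the path at B3LYP-D3(BJ)/def2-SVP in the gas phase that comes to 22.0 kcal/mol. Right beside it stands a barrier in electronic energy above the minimum at the reactant end of the path at ωB97M-V/def2-TZVP//B3LYP-D3(BJ)/def2-SVP in the gas phase that comes to 23.7 kcal/mol. The path runs in one stage.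

Then H1 once more, with the bonds H1-C7 and H1-C1 to read. At 72% of the stretch of the path in which the bonds change the electronic energy at B3LYP-D3(BJ)/def2-SVP in the gas phase is 15.3 kcal/mol above the minimum at the reactant end of the path, with H1-C7 at 1.22 Å (bond order 0.70), H1-C1 at 1.51 Å (0.22). The point at 72% of that stretch is not the path's end: its energy stands 64.8 kcal/mol above the minimum at the product end of the path. The step has a -49.5 kcal/mol reaction energy in electronic energy between the minima at the two ends of the path at B3LYP-D3(BJ)/def2-SVP in the gas phase.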